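What the forecaster could see was the pair of drawn structures, the list of bonds that change, and the question asked; what it could not see was any energy, length or bond order from the calculation. The structures themselves say a good deal. Partner A is `[CH2:2]=[N+:5](C)[N-:4]C(C)=O`, which bears C2, N4 and N5, and partner B is `[CH2:1]=[CH:3]N(C)C`, which bears C1 and C3. In partner A the methylene carbon C2 is doubly bonded to the positively charged N5, which carries a methyl group, and N5 is joined to the negatively charged N4, which carries an acetyl group. In partner B the methylene carbon C1 is doubly bonded to C3, and C3 carries a dimethylamino group. The whole step is written `CC(=O)[N-:4][N+:5](C)=[CH2:2].CN(C)[CH:3]=[CH2:1]>>CC(=O)[N:4]1[N:5](C)[CH2:2][CH2:1][C@@H:3]1N(C)C`. Two bonds form, C2-C1 and N4-C3, and the product `CC(=O)N1[C@@H](N(C)C)CCN1C` contains a five-membered ring with two adjacent nitrogen atoms.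

From these drawings the forecaster reasoned that the acetyl group would draw electron density out of partner A and leave its methylene carbon open to attack. It reasoned that the dimethylamino group would push density onto the terminal carbon of partner B. The forecaster concluded that this carbon would act as a nucleophile toward the methylene end of partner A, and that the two new bonds would therefore develop unevenly. The carbon-carbon contact was expected to have the length of a forming bond in a nucleophilic attack. The nitrogen-carbon contact was expected to stay long at the saddle point and to close only afterwards. For the barrier, the forecaster argued that a strong donor should pair readily with a strong acceptor, and, mistakenly, that counting from an already assembled complex should keep the value low; in enthalpy a bound complex lies below the separated molecules, so counting from it raises the barrier. The forecaster inferred that the saddle point would lie early on the path, since one bond would be only partly made and the other would scarcely have started.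

The calculation locates an endo transition state with a single imaginary frequency of 288i cm-1. Its geometry is the natural place to start. At the carbon end, the optimised structure has a C2-C1 distance of 2.06 Å at the transition state, to be set beside a C2-C1 distance of 1.53 Å at the product end of the path. On this length, the blind forecast of 2.05 Å for C2-C1 at the transition state is 0.01 Å shorter than the calculated value and counts as a hit. At the nitrogen end, the same structure shows an N4-C3 distance of 2.72 Å, against an N4-C3 distance of 1.49 Å at the product end of the path. The blind forecast of 2.85 Å for N4-C3 at the transition state is 0.13 Å longer than the calculated value and counts as a hit.

Distances alone leave open how much bonding each contact carries, and a convention is needed here: by bond order is meant the Wiberg bond order in the IAO basis, by charge the IAO charge, at B3LYP-D3(BJ)/def2-SVP. With that settled, the bond order of C2-C1 at the transition state, 0.46, is larger than that of N4-C3, 0.12. The two bonds drawn as double in the reactants can be followed in the same way: the saddle point has a C2-N5 bond order of 1.37 at the transition state and a C1-C3 bond order of 1.40. The motion along the reaction coordinate can be examined as well: of the stretching of the two forming bonds in the imaginary mode, C2-C1 makes up 92%. Expressed as progress, C2-C1 stands at 43% of its change in bond order at the transition state, while N4-C3 stands at 12% of its change in bond order. Across both contacts, the two forming bonds have made 28% of their change in bond order on average. Concerning the position of the saddle point on the path, the blind forecast that the transition state would be early holds: this is an early transition state.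

The energies come next, and they too need a convention: energies are given in enthalpy at ωB97M-V/def2-TZVP//B3LYP-D3(BJ)/def2-SVP in the gas phase, unless something else is named, and a barrier is counted from the complex of the two partners. A decomposition is available from the separated molecules: the 16.2 kcal/mol of electronic energy to distort partner A, the 6.7 kcal/mol of electronic energy to distort partner B and the electronic interaction energy of -22.2 kcal/mol between them add up to the barrier of 0.7 kcal/mol in electronic energy above the separated molecules at B3LYP-D3(BJ)/def2-SVP in the gas phase. For the step as a whole, the two ends of the path are linked by a -34.1 kcal/mol reaction energy in enthalpy between the minima at the two ends of the path at ωB97M-V/def2-TZVP//B3LYP-D3(BJ)/def2-SVP in the gas phase. Counted from the complex, the climb to the saddle point is a barrier in enthalpy above the complex of the two partners at ωB97M-V/def2-TZVP//B3LYP-D3(BJ)/def2-SVP in the gas phase that comes to 8.9 kcal/mol. As to that quantity, the blind forecast of 9.0 kcal/mol for the barrier in enthalpy above the complex of the two partners at ωB97M-V/def2-TZVP//B3LYP-D3(BJ)/def2-SVP in the gas phase lies 0.1 kcal/mol over the calculated value and counts as a hit.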